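Student: What becomes of the two molecules on the left of this step, atom by atom?

Tutor: Read the groups at the reacting atoms straight off the drawing: `COC(=O)[C:6]#[N+:8][N-:5]C.CCS(=O)(=O)[C:4]#[N:2]>>CCS(=O)(=O)[c:4]1[n:5](C)[n:8][c:6](C(=O)OC)[n:2]1`. As drawn, from left to right, this step is a 1,3-dipolar cycloaddition of a nitrile imine to a cyano group.

The nitrile imine `COC(=O)[C:6]#[N+:8][N-:5]C` offers a chain of three reacting atoms: C6, N8 and N5. An ester group sits on C6, bonded through its carbonyl carbon, and a methyl group sits on N5. N8 carries no group of its own. It bears a formal positive charge and N5 a formal negative charge, and C6-N8 is drawn as a triple bond.

The partner `CCS(=O)(=O)[C:4]#[N:2]` is a neutral molecule. Its cyano group consists of C4 and N2, joined by a triple bond. An ethylsulfonyl group sits on C4, bonded through its sulfur, and N2 carries no group.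

On the right stands one molecule, `CCS(=O)(=O)[c:4]1[n:5](C)[n:8][c:6](C(=O)OC)[n:2]1`, a triazole: a ring of five atoms, three of them nitrogen and two of them carbon. It bears no formal charges.

Two bonds form, each joining an end of the chain to an end of the cyano group: C6-N2 is one new bond and N5-C4 is the other. No bond between the labelled atoms is lost outright. In a Kekulé drawing of the product, C6-N8 drops to a double bond and N2-C4 drops to a double bond.

The two reaction energies told here are taken between the separate, relaxed molecules of the two sides, as the product side's energy less the reactant side's; geometries, harmonic frequencies and energies are all computed at B3LYP-D3(BJ)/def2-SVP in the gas phase; in this class two molecules become one; free energies are for ideal gases at 298.15 K, each species at 1 atm.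

A correction of +19.8 kcal/mol leads from this step's reaction energy of -94.9 kcal/mol in electronic energy to -75.1 kcal/mol in free energy.

The entropy term alone comes to +16.0 kcal/mol: the product is one molecule where two moved and turned freely, and that motion is now vibration; zero-point energy and thermal enthalpy make up the other +3.8 kcal/mol of the correction.

Whatever the class, over 22,021 computed steps in which two molecules become one, the largest with 28 non-hydrogen atoms, the median of the corrections is +18.1 kcal/mol and four in five fall between +16.1 kcal/mol and +19.7 kcal/mol; for a similar step of a class not counted here: add 18.1 kcal/mol to its electronic reaction energy; margin 2.0 kcal/mol. That count is mostly of cycloadditions, though, and a whole class of any kind can lie outside its margin, often at about 15 kcal/mol.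

Narrowed to this class (63 counted steps) the median correction is +19.5 kcal/mol and four in five fall between +18.5 kcal/mol and +20.3 kcal/mol; the step told here stands inside that range.

The class's rule gives a further step's reaction energy in free energy as its electronic reaction energy plus 19.5 kcal/mol, give or take 1.0 kcal/mol, as far as that range reaches from the median; what the margin covers is the correction's spread, not the error of a reaction energy.

On this step, by the count of molecules alone, -94.9 kcal/mol plus 18.1 kcal/mol gives -76.8 kcal/mol, 1.7 kcal/mol from the computed -75.1 kcal/mol: inside the count's margin of 2.0 kcal/mol.

With the class known, -94.9 kcal/mol plus 19.5 kcal/mol comes to -75.4 kcal/mol, which leaves 0.3 kcal/mol to the computed -75.1 kcal/mol, inside the class's margin of 1.0 kcal/mol; of the two the class's rule lands nearer.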